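Let us start with what is drawn on the board. The first partner is `CC(=O)[C:7]#[N+:8][O-:2]`: an acetyl group sits on C7, C7 is tied to N8, and N8 carries O2 with its formal negative charge. The second partner is `C[C:9]#[C:5]C(F)(F)F`: C9 bears a methyl group and C5 bears the trifluoromethyl group. The product is `CC(=O)[c:7]1[n:8][o:2][c:5](C(F)(F)F)[c:9]1C`, a ring of five atoms as drawn. To get there, C7-C9 forms and O2-C5 forms, and the reacting atoms close a ring of five atoms at the saddle point.

How high is the climb, judged from the structures alone? The forecaster reasoned that the acetyl group makes C7 the electrophilic end of its partner while O2 stays the nucleophilic end. It reasoned that the trifluoromethyl group leaves C5 poor in electrons and C9 richer, so that this pairing of ends should be the sensible one, but that premise is probably mistaken, since the group usually makes the far carbon, here C9, the electron-poor end. The forecaster thought that both partners are short of electrons, which should weaken the orbital match. With groups on both alkyne carbons as well, one would expect a barrier that is raised somewhat. For the reaction energy, the forecaster argued that pi bonds would be traded for two sigma bonds and a stabilised heterocycle, so a large release of energy was expected.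

Now we need a convention for our energies: unless something else is named, an energy here is an electronic energy at ωB97M-V/def2-TZVP on geometries from B3LYP-D3(BJ)/def2-SVP in the gas phase, and a barrier is counted from the complex of the two partners. For this saddle point we write down a barrier in electronic energy above the complex of the two partners at ωB97M-V/def2-TZVP//B3LYP-D3(BJ)/def2-SVP in the gas phase that comes to 19.1 kcal/mol. The blind forecast of 14.0 kcal/mol for the barrier in electronic energy above the complex of the two partners at ωB97M-V/def2-TZVP//B3LYP-D3(BJ)/def2-SVP in the gas phase came out 5.1 kcal/mol too low. On the far side of the path we note a reaction energy in electronic energy between the minima at the two ends of the path at ωB97M-V/def2-TZVP//B3LYP-D3(BJ)/def2-SVP in the gas phase that comes to -79.7 kcal/mol. As for that end of the path, the blind forecast of -68.0 kcal/mol for the reaction energy in electronic energy between the minima at the two ends of the path at ωB97M-V/def2-TZVP//B3LYP-D3(BJ)/def2-SVP in the gas phase came out 11.7 kcal/mol too high.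

Next we change the level and leave the geometries alone: keeping the structures of the saddle point and of the minima on both sides as B3LYP-D3(BJ)/def2-SVP gave them, the barrier in electronic energy above the complex of the two partners in the gas phase is 17.5 kcal/mol at B3LYP-D3(BJ)/def2-SVP, 20.3 kcal/mol at M06-2X/6-311+G(d,p), 17.3 kcal/mol at PBE0-D3(BJ)/def2-TZVP, 21.2 kcal/mol at ωB97X-D/def2-TZVP and 19.1 kcal/mol at ωB97M-V/def2-TZVP. Going through the shifts one at a time, set against B3LYP-D3(BJ)/def2-SVP, M06-2X/6-311+G(d,p)//B3LYP-D3(BJ)/def2-SVP raises the barrier, counted from the complex of the two partners, by 2.8 kcal/mol, both in electronic energy in the gas phase. Then, set against B3LYP-D3(BJ)/def2-SVP, PBE0-D3(BJ)/def2-TZVP//B3LYP-D3(BJ)/def2-SVP moves the barrier, counted from the complex of the two partners, by 0.2 kcal/mol, which counts as about the same, both in electronic energy in the gas phase. And finally, set against B3LYP-D3(BJ)/def2-SVP, ωB97X-D/def2-TZVP//B3LYP-D3(BJ)/def2-SVP raises the barrier, counted from the complex of the two partners, by 3.7 kcal/mol, both in electronic energy in the gas phase.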